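In the reaction `Fc1ccccc1[C:3](=[CH2:7])[N-:2][N+:9]#[C:1]c1ccccc1>>Fc1ccccc1[C:3]1=[N:2][N:9]=[C:1](c2ccccc2)[CH2:7]1`, a phenyl group sits on C1 and an ortho-fluorophenyl group on C3, and these two aryl groups are the only substituents on the reacting chain. The step drawn here, read from left to right, is a 1,5-electrocyclisation of an N-vinyl nitrile imine. The reactant `[CH2:7]=[C:3]([N-:2][N+:9]#[C:1]c1ccccc1)c1ccccc1F` is an open chain of five atoms, C7, C3, N2, N9 and C1, with C7 and C1 at its ends. C7 is a methylene end, bearing two hydrogens and joined to C3 by a double bond. C3 carries the fluorinated ring and is bonded to N2 by a single bond. N2 bears a formal negative charge and has two neighbours, C3 and N9. N9 bears a formal positive charge and is joined to C1 by a triple bond. C1 carries the unsubstituted phenyl ring and has no hydrogen. The fluorine stands on the ring carbon next to the one attached to C3, three bonds from that atom. The two formal charges cancel, and the molecule as a whole is neutral. Joining the ends of the chain takes one new bond: C1-C7 forms. In the same step C3-C7 drops to a single bond, N2-C3 rises to a double bond, and C1-N9, triple as drawn, becomes a double bond. The bond between the two nitrogens is drawn single on both sides, and no hydrogen moves. The product `Fc1ccccc1[C:3]1=[N:2][N:9]=[C:1](c2ccccc2)[CH2:7]1` has a new five-membered ring of C1, N9, N2, C3 and C7; C7 is now a ring methylene between the two aryl-bearing carbons, and both formal charges are gone. Counted from the reactant at its lowest located minimum: electronic energies, gas phase, geometries from B3LYP-D3(BJ)/def2-SVP throughout. At B3LYP-D3(BJ)/def2-SVP this step's barrier is 15.9 kcal/mol, at ωB97M-V/def2-TZVP 12.4 kcal/mol: a move by -3.5 kcal/mol. The class's own record, 100 steps computed alike: a median move of -3.4 kcal/mol, eight of ten from -4.6 kcal/mol to -2.9 kcal/mol: this step lies inside that span. In eight of ten or more of these steps the class's median, added to the barrier at B3LYP-D3(BJ)/def2-SVP, gave the barrier at ωB97M-V/def2-TZVP to within 1.2 kcal/mol: on a next step of the class computed alike allow for that much. On this step itself 15.9 kcal/mol with the median added gives 12.5 kcal/mol, 0.1 kcal/mol from the 12.4 kcal/mol at ωB97M-V/def2-TZVP: within that allowance; with nothing added the two barriers lie 3.5 kcal/mol apart; this step is one of the 100 steps counted.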